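Notes on this step, for later.

The forecaster saw no number of the calculation, only the drawn step, the bonds that change, the level, the medium and the question asked. The drawn step is `C[CH:2]=[N+:5]=[N-:4].CC(C)(C)O[C:9](C)=[CH2:8]>>CC(C)(C)O[C@@:9]1(C)[C@H:2](C)[N:5]=[N:4][CH2:8]1`. The step drawn here, read from left to right, is a 1,3-dipolar cycloaddition of a diazo compound to an alkene. Partner A is `C[CH:2]=[N+:5]=[N-:4]`, which bears C2, N4 and N5, and partner B is `[CH2:8]=[C:9](C)OC(C)(C)C`, which bears C8 and C9.

Reading the drawing: C2 carries a methyl group and one hydrogen and is double-bonded to N5, and N4 is the terminal nitrogen. In partner B, C9 bears a methyl group and the tert-butoxy oxygen, and C8 is the methylene end of the double bond. Two bonds form, C2-C9 and N4-C8, and they close a five-membered ring of C2, N5, N4, C8 and C9. C9-C8 drops to a single bond, and so does C2-N5.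

The forecaster reasoned that the tert-butoxy group on C9 would push electron density onto C8. It reasoned that C8 would then be the nucleophilic end of the alkene and would go for the electrophilic N4. It expected C2, with its carbanion-like character, to close onto C9 only subsequently. The forecaster expected N4-C8 to be the more developed bond at the saddle point, and it expected C2-C9 to lag well behind. It pictured the fully substituted C9 with its tert-butoxy group as a carbon that would resist early approach.

On the barrier, the forecaster argued that a diazo compound would react best with an electron-poor alkene. It judged partner B to be a mismatched partner, and it expected the barrier to rise for that reason. It expected a further cost from bringing C2 and its methyl group toward C9. The forecaster then guessed a single figure for the barrier above the complex of the two partners. It reasoned that overall bond development would be moderate, and it expected a central transition state.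

Now the calculation. Here the level is ωB97M-V/def2-TZVP//B3LYP-D3(BJ)/def2-SVP in the gas phase, energies are told in electronic energy with zero-point energy and a barrier is measured from the complex of the two partners, save where something else is named. The search ends at a saddle point with a single imaginary frequency of 469i cm-1, and the path runs in one stage.

Start with the geometry of the new ring. The optimised structure has C2-C9 measuring 2.24 Å at the transition state. The forecast of 2.45 Å for C2-C9 was 0.21 Å too long. The other forming bond appears in that structure as N4-C8 measuring 2.23 Å. The forecast of 2.10 Å for N4-C8 was 0.13 Å too short, which counts as a hit. For comparison, the path ends with C2-C9 measuring 1.55 Å at the product end of the path and N4-C8 measuring 1.48 Å. Turning to the imaginary mode, of the stretching of the two forming bonds in the imaginary mode, C2-C9 makes up 57%.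

Bond orders come next, and the charges are IAO charges and the bond orders are of Wiberg's kind, in the IAO basis, at B3LYP-D3(BJ)/def2-SVP. The bond order of C2-C9 at the transition state, 0.35, and that of N4-C8, 0.34, are about the same. Inside the old frameworks of the partners, the saddle point has C2-N5 with a bond order of 1.27 at the transition state, C9-C8 with a bond order of 1.52 and N5-N4 with a bond order of 2.25. The two forming bonds give a synchronicity of 0.96 at the transition state. In terms of progress, C2-C9 has made 37% of its change in bond order at the transition state, and N4-C8 has made 34% of its change in bond order. The two bonds are thus more evenly developed than the forecaster expected: C2-C9 does not lag well behind. On average the two forming bonds stand at 36% of their change in bond order. The blind forecast that the transition state would be central does not hold: the saddle point is early.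

What does reaching this geometry cost each molecule? The electronic distortion energy of partner A at B3LYP-D3(BJ)/def2-SVP in the gas phase, 20.7 kcal/mol, is larger than that of partner B, 13.4 kcal/mol. The energy balance at the saddle point is simple to write down: the 20.7 kcal/mol of electronic energy to distort partner A, the 13.4 kcal/mol of electronic energy to distort partner B and the electronic interaction energy of -16.4 kcal/mol between them add up to the barrier of 17.7 kcal/mol in electronic energy above the separated molecules at B3LYP-D3(BJ)/def2-SVP in the gas phase. On the orbital side, the gap from the HOMO of partner B to the LUMO of partner A at B3LYP-D3(BJ)/def2-SVP, 5.1 eV, is smaller than the gap from the HOMO of partner A to the LUMO of partner B at B3LYP-D3(BJ)/def2-SVP, 6.3 eV.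

Now the energies of the step itself. The step as a whole comes out at a -27.3 kcal/mol reaction energy in electronic energy with zero-point energy between the minima at the two ends of the path at ωB97M-V/def2-TZVP//B3LYP-D3(BJ)/def2-SVP in the gas phase. For the climb, the calculation puts the step at a 24.0 kcal/mol barrier in electronic energy with zero-point energy above the complex of the two partners at ωB97M-V/def2-TZVP//B3LYP-D3(BJ)/def2-SVP in the gas phase. The blind forecast of 23.0 kcal/mol for the barrier in electronic energy with zero-point energy above the complex of the two partners at ωB97M-V/def2-TZVP//B3LYP-D3(BJ)/def2-SVP in the gas phase was 1.0 kcal/mol too low, which counts as a hit.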